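Start with what the two paths share. You begin from the same two molecules, the azide `CS(=O)(=O)[N:4]=[N+:1]=[N-:5]` and the alkyne `C[Si](C)(C)[C:3]#[CH:8]`. Read the azide along its chain of three nitrogens: N4 carries the methylsulfonyl group, N1 stands in the middle and N5 is the terminal atom. Now read the alkyne: C3 carries the trimethylsilyl group and C8 carries the hydrogen. On either path, each end of the azide chain meets one carbon of the alkyne, and two new bonds form. Each drawn product has a five-membered ring of three nitrogens and two carbons, and both products keep the methylsulfonyl group on N4 and the trimethylsilyl group on C3.

So where is the fork? It lies in which end of the azide meets which carbon. One way is the path called substituted carbon at terminal nitrogen, `CS(=O)(=O)[N:4]=[N+:1]=[N-:5].C[Si](C)(C)[C:3]#[CH:8]>>C[Si](C)(C)[c:3]1[n:5][n:1][n:4](S(C)(=O)=O)[cH:8]1`. Here N4-C8 forms and N5-C3 forms, and in the product C8 stands between the two substituted ring atoms. The other way is the path called substituted carbon at substituted nitrogen, `CS(=O)(=O)[N:4]=[N+:1]=[N-:5].C[Si](C)(C)[C:3]#[CH:8]>>C[Si](C)(C)[c:3]1[n:4](S(C)(=O)=O)[n:1][n:5][cH:8]1`. Here N4-C3 forms and N5-C8 forms, and in the product the two groups sit on neighbouring ring atoms.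

That leaves you with three open questions. How far has each new bond come at each transition state? How high is each barrier? And what sets the two transition states apart? The drawings leave all three open, so you have to follow each path in turn. One convention comes in here, for the charges you will meet: the bond orders are of Wiberg's kind, in the IAO basis and the charges are IAO charges, at B3LYP-D3(BJ)/def2-SVP.

Take the substituted carbon at terminal nitrogen path, where the saddle point has N4-C8 at 2.14 Å and N5-C3 at 2.23 Å at the transition state of the substituted carbon at terminal nitrogen path. Is either bond ahead of its partner? At the transition state of the substituted carbon at terminal nitrogen path, N4-C8 and N5-C3 are about equally far along.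

Now turn to the substituted carbon at substituted nitrogen path, where each end of the azide has met the other carbon. Look at the two distances there: N5-C8 at the transition state of the substituted carbon at substituted nitrogen path, 1.99 Å, is shorter than N4-C3, 2.37 Å. And where do the two saddle points stand along their paths? The transition state is early in both paths.

Next, how high are the barriers? Before you answer, fix the convention for energies: unless the sentence names something else, read every energy as electronic energy at ωB97M-V/def2-TZVP on geometries from B3LYP-D3(BJ)/def2-SVP in the gas phase and every barrier as measured from the separated molecules. Set the two paths side by side, and you find that the barrier in electronic energy above the separated molecules at ωB97M-V/def2-TZVP//B3LYP-D3(BJ)/def2-SVP in the gas phase on the substituted carbon at substituted nitrogen path, 17.3 kcal/mol, and that on the substituted carbon at terminal nitrogen path, 17.4 kcal/mol, are about the same. Written as a gap, the barrier in electronic energy above the separated molecules at ωB97M-V/def2-TZVP//B3LYP-D3(BJ)/def2-SVP in the gas phase of the substituted carbon at terminal nitrogen path and that of the substituted carbon at substituted nitrogen path lie 0.1 kcal/mol apart, which counts as about the same. Does the calculation name one path over the other? The substituted carbon at substituted nitrogen path and the substituted carbon at terminal nitrogen path lie too close to name a winner.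

What, then, sets the two transition states apart? Go through the four reacting atoms one at a time. For the nitrogen carrying the methylsulfonyl group, the charge on N4 at the transition state of the substituted carbon at terminal nitrogen path, -0.46 e, is more positive than that at the transition state of the substituted carbon at substituted nitrogen path, -0.49 e. For the terminal nitrogen, the charge on N5 at the transition state of the substituted carbon at substituted nitrogen path, -0.11 e, and that at the transition state of the substituted carbon at terminal nitrogen path, -0.11 e, are about the same. On the carbon carrying the trimethylsilyl group you meet C3 with a charge of -0.24 e at the transition state of the substituted carbon at substituted nitrogen path and C3 with a charge of -0.33 e at the transition state of the substituted carbon at terminal nitrogen path. On the carbon carrying the hydrogen you meet C8 with a charge of -0.18 e at the transition state of the substituted carbon at substituted nitrogen path and C8 with a charge of -0.14 e at the transition state of the substituted carbon at terminal nitrogen path.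

And where do the paths end? The two rings differ in where their groups stand, and the calculation finds that the reaction energy in electronic energy between the separate, relaxed molecules of the two sides at ωB97M-V/def2-TZVP//B3LYP-D3(BJ)/def2-SVP in the gas phase on the substituted carbon at terminal nitrogen path, -60.1 kcal/mol, is higher than that on the substituted carbon at substituted nitrogen path, -62.5 kcal/mol.

One comparison remains for you to weigh beside the barriers you have already seen: the barrier in electronic energy above the separated molecules at B3LYP-D3(BJ)/def2-SVP in the gas phase on the substituted carbon at substituted nitrogen path, 8.1 kcal/mol, is lower than that on the substituted carbon at terminal nitrogen path, 11.1 kcal/mol.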